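What happens to the bonds in the reaction `[H]/N=[C:1]([O:5][CH:3]=O)/[CH:4]=N/[H]>>N=[C:1]=[O:5].[H]/N=[CH:4]/[CH:3]=O`, and what does its barrier say for a next step of its kind? As drawn, C1 carries an imine nitrogen and is bonded to O5 and C4, C4 carries a hydrogen and a second imine nitrogen, and O5 links C1 to C3, a formyl carbon that bears a hydrogen and a carbonyl oxygen. The steps classed with this one are steps that start from one molecule, taken from two public data sets and computed anew; they share one pattern of bonds with it: a carbon-carbon bond forms, a carbon-carbon bond breaks, a carbon-oxygen bond breaks and a carbon-oxygen single bond becomes a double bond. Of a structure only the changing bonds, and which of them have an atom in common, decide on membership; 10 non-hydrogen atoms is the largest member's size. The reactant `[H]/N=[C:1](/[CH:4]=N/[H])[O:5][CH:3]=O` is a formate ester, with the ester oxygen O5 on the imine carbon C1, and this one molecule gives two. The bond C1-C4 breaks, leaving C1 with two neighbours, its nitrogen and O5, and C1-O5 rises to a double bond: the new molecule is isocyanic acid, `N=[C:1]=[O:5]`. The bond C3-O5 breaks and C3-C4 forms, which gives `[H]/N=[CH:4]/[CH:3]=O`, an aldehyde in which C3 bears C4, and C4 is an imine carbon. At the saddle point C1, C4, C3 and O5 make up a ring of four atoms. The geometries come from B3LYP-D3(BJ)/def2-SVP; the barriers, electronic energies in the gas phase, count from the minimum at the reactant end of the path. 79.3 kcal/mol at M06-2X/def2-TZVP, 77.8 kcal/mol at ωB97M-V/def2-TZVP: this step's barrier moves by -1.5 kcal/mol between the two. Over 107 steps of the class, computed alike, that change has a median of -1.2 kcal/mol; its middle eight tenths run from -2.2 kcal/mol to 0.0 kcal/mol: this step lies inside that span. The barrier at ωB97M-V/def2-TZVP of a next step computed alike is estimated by its barrier at M06-2X/def2-TZVP with the class's median added, give or take 1.2 kcal/mol: in the class itself that held for eight of ten or more of the steps. With nothing added this step's barriers at M06-2X/def2-TZVP and at ωB97M-V/def2-TZVP lie 1.5 kcal/mol apart; once the median is added the distance is 0.3 kcal/mol (the sum: 78.1 kcal/mol): within the allowance. The 107 steps counted include this step.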